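I read the drawing before anything else: `CC(=O)O[C:1]1=[CH:8][C:6](=O)[C@H:7]1C>>CC(=O)O/[C:1]([CH:8]=[C:6]=O)=[CH:7]/C`. The ring has four members, running C1, C8, C6, C7. C1 carries the acetoxy group through its oxygen and is drawn double to C8. C8 carries one hydrogen. C6 is the ring carbonyl carbon. C7 carries the methyl group and one hydrogen, and it stands between C6 and C1.

On the right side the ring is gone. One bond breaks: C6-C7. C1-C7 rises to a double bond. C8-C1 drops to a single bond. C6-C8 rises to a double bond, so C6 ends with double bonds to C8 and to its oxygen. The acetoxy group stays on C1, and the methyl group stays on C7. The step drawn here, read from left to right, is an electrocyclic ring opening of a cyclobutenone to a vinylketene.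

Now the energies. The saddle point and the minima on both sides were optimised at B3LYP-D3(BJ)/def2-SVP, and every other level here is a single point on those geometries. How high is the saddle point? What does the whole step cost? How far do these two numbers differ from level to level? Unless something else is named, an energy here is an electronic energy at B3LYP-D3(BJ)/def2-SVP in the gas phase, and a barrier is counted from the reactant at its lowest located minimum.

The calculation finds a 26.5 kcal/mol barrier in electronic energy above the reactant at its lowest located minimum at B3LYP-D3(BJ)/def2-SVP in the gas phase. The step as a whole comes out with a reaction energy of 0.4 kcal/mol in electronic energy between the reactant and the product, each at its lowest located minimum at B3LYP-D3(BJ)/def2-SVP in the gas phase. I commit to these two as my reference and move on.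

Next I take B3LYP/def2-SVP. Here the saddle point carries a 27.3 kcal/mol barrier in electronic energy above the reactant at its lowest located minimum at B3LYP/def2-SVP//B3LYP-D3(BJ)/def2-SVP in the gas phase. Beside it stands a reaction energy of 1.2 kcal/mol in electronic energy between the reactant and the product, each at its lowest located minimum at B3LYP/def2-SVP//B3LYP-D3(BJ)/def2-SVP in the gas phase. Now the dispersion term on its own. At B3LYP-D3(BJ)/def2-SVP, in electronic energy, the D3(BJ) dispersion term moves the barrier, counted from the reactant at its lowest located minimum, by 0.8 kcal/mol, which counts as about the same.

Then I turn to M06-2X/6-311+G(d,p). The saddle point now carries a 29.4 kcal/mol barrier in electronic energy above the reactant at its lowest located minimum at M06-2X/6-311+G(d,p)//B3LYP-D3(BJ)/def2-SVP in the gas phase. The whole step carries a reaction energy of 1.1 kcal/mol in electronic energy between the reactant and the product, each at its lowest located minimum at M06-2X/6-311+G(d,p)//B3LYP-D3(BJ)/def2-SVP in the gas phase. Set beside my reference, from B3LYP-D3(BJ)/def2-SVP to M06-2X/6-311+G(d,p)//B3LYP-D3(BJ)/def2-SVP the barrier, counted from the reactant at its lowest located minimum, rises by 2.9 kcal/mol; both barriers are in electronic energy in the gas phase.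

One level remains, ωB97X-D/def2-SVP. The saddle point here carries a 32.0 kcal/mol barrier in electronic energy above the reactant at its lowest located minimum at ωB97X-D/def2-SVP//B3LYP-D3(BJ)/def2-SVP in the gas phase. The whole step carries a reaction energy of 5.1 kcal/mol in electronic energy between the reactant and the product, each at its lowest located minimum at ωB97X-D/def2-SVP//B3LYP-D3(BJ)/def2-SVP in the gas phase. Set beside my reference once more, from B3LYP-D3(BJ)/def2-SVP to ωB97X-D/def2-SVP//B3LYP-D3(BJ)/def2-SVP the barrier, counted from the reactant at its lowest located minimum, rises by 5.5 kcal/mol; both barriers are in electronic energy in the gas phase.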